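Where between its two ends does the transition state of this step lie? The structures are `CS[C:9](=[S:2])[O:7][c:6]1ccccc1-c1ccc(F)cc1>>CS[C:9]([S:2][c:6]1ccccc1-c1ccc(F)cc1)=[O:7]`. The step drawn here, read from left to right, is a 1,3 shift of an aryl group from oxygen to sulfur in O-aryl thiono compounds.

Start with the left-hand structure. C9 carries a methylthio group, a double bond to S2 and a single bond to O7, and O7 links C9 to the ring carbon C6. The ring atom next to C6 bears a second benzene ring, which in turn carries a fluorine atom. On the right, C6 is bonded to S2, and O7 is the doubly bonded atom on C9. One bond forms, C6-S2, and one breaks, C6-O7. Within the thiocarbonyl unit, O7-C9 rises to a double bond and C9-S2 drops to a single bond.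

What does the geometry show? The reactant has C6-O7 at 1.40 Å at the reactant end of the path, and the product has C6-S2 at 1.79 Å at the product end of the path. The optimised saddle point has C6-S2 at 2.33 Å and C6-O7 at 1.89 Å at the transition state.

Distances alone leave open how far each bond has come, and that question needs bond orders. The charges are IAO charges and the bond orders are of Wiberg's kind, in the IAO basis, at B3LYP-D3(BJ)/def2-SVP. At the saddle point the calculation finds a C6-S2 bond order of 0.51 at the transition state beside a C6-O7 bond order of 0.41. In terms of progress, C6-S2 stands at 51% of its change in bond order, and C6-O7 stands at 56% of its change in bond order. The two forming and breaking bonds have made 54% of their change in bond order on average, with a synchronicity of 0.95 at the transition state. This is a central transition state.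

And the two bonds to C9, which link the heteroatoms? The same structure has an O7-C9 bond order of 1.41 at the transition state and a C9-S2 bond order of 1.34.

Which heteroatom takes up charge as C6 crosses from one to the other? O7 carries a charge of -0.30 e on O7 at the reactant end of the path, set against a charge of -0.38 e on O7 at the transition state. S2 carries a charge of -0.15 e on S2 at the reactant end of the path, set against a charge of -0.04 e on S2 at the transition state.

Does anything interrupt the passage from reactant to product? The path runs in one stage.

That leaves the energy of the crossing and the place where it ends. The setting, unless another is named: electronic energy, B3LYP-D3(BJ)/def2-TZVP//B3LYP-D3(BJ)/def2-SVP, the gas phase, with a barrier measured from the minimum at the reactant end of the path. The climb to the saddle point comes out as a 38.5 kcal/mol barrier in electronic energy above the minimum at the reactant end of the path at B3LYP-D3(BJ)/def2-TZVP//B3LYP-D3(BJ)/def2-SVP in the gas phase. The step closes with a -14.4 kcal/mol reaction energy in electronic energy between the minima at the two ends of the path at B3LYP-D3(BJ)/def2-TZVP//B3LYP-D3(BJ)/def2-SVP in the gas phase.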